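I start with the drawing: `c1(c(C)cn(C[C@]2(C)C[C:8](C(O2)=O)=[CH2:7])c(=O)[nH]1)=O.C[C:1](C)C>>C[C:1](C)([CH2:7][C:8]1C(O[C@@](Cn2cc(c(=O)[nH]c2=O)C)(C)C1)=O)C`. C7 is a bare methylene end, with two hydrogens and a double bond to C8. C8 is a ring carbon and carries the carbonyl group directly. C1 is the radical centre of the tert-butyl radical, with three methyl groups on it. The nitrogen ring hangs on a side chain and is bonded to neither C7 nor C8.

What has to change? One bond forms: C7-C1. C7-C8 falls to a single bond. The drawn product has its radical centre on C8. The step is an attack of a carbon radical on the unsubstituted end of an alkene that bears a carbonyl group.

Now the forecaster's reasoning. The forecaster reasoned that the tert-butyl radical is strongly nucleophilic and that the alkene is electron-poor. It expected polar charge transfer to lower the barrier. The forecaster argued that a sigma bond replaces a pi bond and that a stabilised radical forms. An exothermic step of this kind should have an early transition state with a long forming bond. The electronic barrier should be low. The forecaster expected the free-energy barrier to lie above it, because soft intermolecular motions should stiffen at the saddle point.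

I turn to the transition state. The computed structure has C7-C1 of length 2.39 Å at the saddle and a C7-C8 distance of 1.34 Å in the transition state. The guess of 2.35 Å for C7-C1 is 0.04 Å shorter than the calculated value.

I compare the other structures. For C7-C8 I set down a C7-C8 distance of 1.32 Å at the reactant end of the path and a C7-C8 distance of 1.48 Å at the end of the path. For the new bond I note C7-C1 of length 1.55 Å at the product end of the path.

Now I need energies. For these, barriers count from the partners' complex, in gas-phase free energy (298 K and 1 atm, low modes treated after Grimme). Energies and coordinates were obtained with a neural network potential, OrbMol v2.

How high is the step? I write down a 2.6 kcal/mol barrier. The blind forecast of 6.0 kcal/mol for the barrier lies 3.4 kcal/mol over the calculated value. The barrier starts from a single arrangement and conformer of the partners, and a lower one is not ruled out.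

And the energy of the whole step? I write down a -24.0 kcal/mol reaction energy between the path's two minima. The potential imitates ωB97M-V with def2-TZVPD.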